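Read from left to right, `C[N-:2][N+:8]#[C:3]c1cccc(C#N)c1.C[N:7]=[CH2:9]>>C[N:2]1[N:8]=[C:3](c2cccc(C#N)c2)[N:7](C)[CH2:9]1` places a methyl group on N2, which also bears the formal negative charge. Its neighbour N8 bears the formal positive charge and is triply bonded to C3, and C3 carries a benzene ring with a cyano group in the meta position. In the second partner, N7 carries a methyl group and is doubly bonded to C9, a methylene end with no further substituent.

As drawn, from left to right, this step is a 1,3-dipolar cycloaddition of a nitrile imine to an imine.

Two bonds form, C3-N7 and N2-C9, while C3-N8 drops to a double bond and N7-C9 drops to a single bond. The product holds a five-membered ring made up of N2, N8, C3, N7 and C9, with the cyano group still on the benzene ring outside it. At the saddle point the reacting atoms form a ring of five atoms. That saddle point and the minima on both sides were optimised at B3LYP-D3(BJ)/def2-SVP, and every other level named here is a single point on those geometries. How high is the barrier at the geometry's own level, what do the other levels give for this saddle point, and how far does each number lie from the first?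

Here the level is B3LYP-D3(BJ)/def2-SVP in the gas phase, energies are told in electronic energy and a barrier is measured from the complex of the two partners, save where something else is named. The geometry's own level gives the step a 6.1 kcal/mol barrier above the complex of the two partners, in electronic energy at B3LYP-D3(BJ)/def2-SVP in the gas phase. The first single point returns an 8.2 kcal/mol barrier above the complex of the two partners, in electronic energy at B3LYP/def2-SVP//B3LYP-D3(BJ)/def2-SVP in the gas phase. The second returns a 6.9 kcal/mol barrier above the complex of the two partners, in electronic energy at B3LYP-D3(BJ)/def2-TZVP//B3LYP-D3(BJ)/def2-SVP in the gas phase. A third single point comes out at an 8.5 kcal/mol barrier above the complex of the two partners, in electronic energy at M06-2X/6-31G(d)//B3LYP-D3(BJ)/def2-SVP in the gas phase. The fourth comes out at an 8.3 kcal/mol barrier above the complex of the two partners, in electronic energy at ωB97X-D/def2-SVP//B3LYP-D3(BJ)/def2-SVP in the gas phase.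

What do the same levels give for the whole step, from one end of the path to the other? The geometry's own level has a reaction energy of -54.4 kcal/mol between the minima at the two ends of the path, in electronic energy at B3LYP-D3(BJ)/def2-SVP in the gas phase. The first single point has a reaction energy of -51.7 kcal/mol between the minima at the two ends of the path, in electronic energy at B3LYP/def2-SVP//B3LYP-D3(BJ)/def2-SVP in the gas phase. The second has a reaction energy of -49.5 kcal/mol between the minima at the two ends of the path, in electronic energy at B3LYP-D3(BJ)/def2-TZVP//B3LYP-D3(BJ)/def2-SVP in the gas phase. For the third, the calculation has a reaction energy of -61.9 kcal/mol between the minima at the two ends of the path, in electronic energy at M06-2X/6-31G(d)//B3LYP-D3(BJ)/def2-SVP in the gas phase. For the fourth, it has a reaction energy of -64.5 kcal/mol between the minima at the two ends of the path, in electronic energy at ωB97X-D/def2-SVP//B3LYP-D3(BJ)/def2-SVP in the gas phase.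

What remains is the distance of each barrier from the geometry's own level, taken in the same order. For the dispersion term, at B3LYP-D3(BJ)/def2-SVP, in electronic energy, the D3(BJ) dispersion term lowers the barrier, counted from the complex of the two partners, by 2.1 kcal/mol. Next comes the change of basis set, where going from B3LYP-D3(BJ)/def2-SVP to B3LYP-D3(BJ)/def2-TZVP//B3LYP-D3(BJ)/def2-SVP, in electronic energy in the gas phase, moves the barrier, counted from the complex of the two partners, by 0.8 kcal/mol: the two values count as about the same. For the third single point, going from B3LYP-D3(BJ)/def2-SVP to M06-2X/6-31G(d)//B3LYP-D3(BJ)/def2-SVP, in electronic energy in the gas phase, raises the barrier, counted from the complex of the two partners, by 2.4 kcal/mol. For the fourth, going from B3LYP-D3(BJ)/def2-SVP to ωB97X-D/def2-SVP//B3LYP-D3(BJ)/def2-SVP, in electronic energy in the gas phase, raises the barrier, counted from the complex of the two partners, by 2.2 kcal/mol. Outside that comparison, ωB97M-V/def2-TZVP, which benchmarks usually find more accurate, gives this step a reaction energy of -61.8 kcal/mol on the same geometries.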